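I start with what is drawn. The reactant is `C[C@H](C=O)CO`, with labels `C[C@H:5]([CH:3]=O)[CH2:8][OH:1]`. C5 is the stereocentre. It carries a methyl group, a hydrogen, the aldehyde carbon C3 and the methylene carbon C8. C8 carries the hydroxyl oxygen O1. C3 has its carbonyl oxygen and one hydrogen.

Now the products. One is propene, `[CH2:8]=[CH:5]C`. The other is formic acid, `O=[CH:3][OH:1]`. I map the atoms across. C5 and C8 end up as the two alkene carbons. C3 and O1 end up in the acid, joined to each other.

So I can list the bonds. O1-C3 forms. C5-C3 breaks. C8-O1 breaks. C5-C8 rises to a double bond. The hydrogen on O1 stays on O1, and the hydrogen on C3 stays on C3. No hydrogen moves.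

I trace the reacting atoms: O1, C3, C5, C8, and back to O1. At the saddle point these atoms form a ring of four. The hydroxyl group travels from C8 to the aldehyde carbon while the aldehyde carbon leaves C5.

The whole step reads `C[C@H:5]([CH:3]=O)[CH2:8][OH:1]>>C[CH:5]=[CH2:8].O=[CH:3][OH:1]`.

What do I want to know? How high is the barrier for this fragmentation? How much does that number move when the energy is evaluated with another functional and another basis set? And where do the two ends of the path lie relative to each other?

I fix the convention now: the level is B3LYP-D3(BJ)/def2-SVP in the gas phase and the energies are given in electronic energy, unless something else is named; a barrier is counted from the minimum at the reactant end of the path.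

For the climb, the calculation gives a barrier of 59.5 kcal/mol in electronic energy above the minimum at the reactant end of the path at B3LYP-D3(BJ)/def2-SVP in the gas phase.

I leave the structures untouched and go on. Here the calculation gives a barrier of 64.5 kcal/mol in electronic energy above the minimum at the reactant end of the path at M06-2X/def2-TZVP//B3LYP-D3(BJ)/def2-SVP in the gas phase. Then it gives a barrier of 62.4 kcal/mol in electronic energy above the minimum at the reactant end of the path at ωB97M-V/def2-TZVP//B3LYP-D3(BJ)/def2-SVP in the gas phase.

Now the two ends of the path. The calculation gives a reaction energy of 0.0 kcal/mol in electronic energy between the minima at the two ends of the path at B3LYP-D3(BJ)/def2-SVP in the gas phase. Then comes a reaction energy of 1.2 kcal/mol in electronic energy between the minima at the two ends of the path at M06-2X/def2-TZVP//B3LYP-D3(BJ)/def2-SVP in the gas phase. Then comes a reaction energy of 0.7 kcal/mol in electronic energy between the minima at the two ends of the path at ωB97M-V/def2-TZVP//B3LYP-D3(BJ)/def2-SVP in the gas phase.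

The shifts of the barrier remain, and I keep my order. As the calculation has it, going from B3LYP-D3(BJ)/def2-SVP to M06-2X/def2-TZVP//B3LYP-D3(BJ)/def2-SVP, in electronic energy in the gas phase, raises the barrier, counted from the minimum at the reactant end of the path, by 5.0 kcal/mol. By the same calculation, going from B3LYP-D3(BJ)/def2-SVP to ωB97M-V/def2-TZVP//B3LYP-D3(BJ)/def2-SVP, in electronic energy in the gas phase, raises the barrier, counted from the minimum at the reactant end of the path, by 2.9 kcal/mol.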